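What can be read off the structures before any energy is asked for? The reaction as drawn is `[NH:9]=[CH2:3].[H]/N=N/[CH:8]([C:4]#C)[NH2:2]>>[H]/N=N/[CH:8]=[N:2]/[H].C#[C:4][CH2:3][NH2:9]`. In `[H]/N=N/[CH:8]([C:4]#C)[NH2:2]`, C8 carries four substituents: its own hydrogen, an amino group through N2, the alkyne group through C4, and a chain of two double-bonded nitrogen atoms that ends in hydrogen. C4 is one end of the carbon-carbon triple bond, and H2 is one of the two hydrogens on N2. In `[NH:9]=[CH2:3]`, C3 is a methylene end, double-bonded to N9, which bears one hydrogen.

What has to change? Two bonds form, C3-C4 and N9-H2, and two break, C4-C8 and H2-N2. C8-N2 rises to a double bond, and C3-N9 drops to a single bond. The alkyne group thus passes from C8 to C3, and H2 passes from N2 to N9. At the saddle point the reacting atoms form a ring of six atoms: C3, C4, C8, N2, H2 and N9.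

A sceptic asks next at which level any barrier for this step stands. The saddle point and the minima on both sides were optimised at B3LYP-D3(BJ)/def2-SVP; M06-2X/def2-TZVP and ωB97M-V/def2-TZVP are single points on those structures. How far does the barrier differ from one level to another, and how high is it at each? One convention comes ahead of any number: the level is B3LYP-D3(BJ)/def2-SVP in the gas phase and the energies are given in electronic energy, unless something else is named; a barrier is counted from the separated molecules.

Take the shifts to begin with, starting from M06-2X/def2-TZVP. Set against B3LYP-D3(BJ)/def2-SVP, M06-2X/def2-TZVP//B3LYP-D3(BJ)/def2-SVP raises the barrier, counted from the separated molecules, by 11.6 kcal/mol, both in electronic energy in the gas phase. And for ωB97M-V/def2-TZVP? Set against B3LYP-D3(BJ)/def2-SVP, ωB97M-V/def2-TZVP//B3LYP-D3(BJ)/def2-SVP raises the barrier, counted from the separated molecules, by 13.9 kcal/mol, both in electronic energy in the gas phase.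

Those are differences; what are the heights themselves? With the saddle point and the minima on both sides kept as optimised at B3LYP-D3(BJ)/def2-SVP, the barrier in electronic energy above the separated molecules in the gas phase comes to 40.1 kcal/mol at B3LYP-D3(BJ)/def2-SVP, 51.7 kcal/mol at M06-2X/def2-TZVP and 54.0 kcal/mol at ωB97M-V/def2-TZVP.

One question remains open: what separates the two sides of the reaction? The calculation arrives at a reaction energy in electronic energy between the separate, relaxed molecules of the two sides at B3LYP-D3(BJ)/def2-SVP in the gas phase that comes to -5.1 kcal/mol. Next comes a reaction energy in electronic energy between the separate, relaxed molecules of the two sides at M06-2X/def2-TZVP//B3LYP-D3(BJ)/def2-SVP in the gas phase that comes to -4.4 kcal/mol. The remaining entry is a reaction energy in electronic energy between the separate, relaxed molecules of the two sides at ωB97M-V/def2-TZVP//B3LYP-D3(BJ)/def2-SVP in the gas phase that comes to -4.2 kcal/mol.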